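Every bond, both rings and all the substituents stay the same on both sides of this step; you asked what it takes for one ring to swing past the other. Here is the molecule: `c1(sncn1)NS(=O)(c1cc(C#N)c(cc1)[O:10][c:9]1c(cc[cH:7][c:6]1-[c:3]1[c:8]([F:4])cc(F)c[cH:2]1)C)=O`. The moving part is C3-C6, the single bond joining the fluorinated ring to the ring that carries the methyl and the ether oxygen. The step is a biaryl-type turn through the plane. Of the four atoms beside the axis, C9 bears an ether oxygen, C7 bears a hydrogen, C8 bears a fluorine and C2 bears a hydrogen. The origin of both energies and geometries is OrbMol v2, a neural network potential.

A forecaster studied the drawing and reasoned that the flat form reached here was the kinder of the possible ones, because F4 met H7 and H2 met O10, which kept the fluorine and the oxygen apart. Taking plain biphenyl as the yardstick, the forecaster judged that each of these contacts cost somewhat more than a contact between hydrogens, though fluorine was small and both contacts carried a slight electrostatic attraction. The forecaster also allowed that the bond angles could splay outward to relieve the strain. The methyl beside C9, the forecaster thought, buttressed the oxygen toward the biaryl bond and made the H2 contact harder. The forecaster added that the cyano-bearing ring lay against the fluorinated ring in the twisted minimum, an attraction lost on flattening, which pushed the barrier up a little. Summing these, the forecaster settled on a low barrier and a start twisted a little beyond the angle of biphenyl, held back from perpendicular by the small fluorine.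

Now walk through what the calculation found. The potential stands in for ωB97M-V/def2-TZVPD. At the saddle point C8 faces C7 and C2 faces C9. In the form it leaves the angle between the two ring planes is about 60°, at the transition state 9°, in the form it reaches about 65°. The torsion C8-C3-C6-C9 is -173° in the transition structure. Where C8 passes C7, the nearest approach is F4···H7 at 1.98 Å. At the transition state, where C2 meets C9, H2···O10 is down to 2.10 Å. In the form it leaves the angle C3-C6-C9 is 121°, at the saddle point 125°, in the form it reaches 119°. At the saddle point C3-C6 stands at 1.50 Å; it is 1.49 Å in the form it leaves and 1.49 Å in the form it reaches. Gas-phase electronic energy is meant, measured from the starting minimum. The step demands a climb of 12.9 kcal/mol to the saddle point. The path was followed from one starting conformer. The second minimum sits 1.7 kcal/mol above the first, leaving 11.2 kcal/mol for the reverse step. The guess of 5.0 kcal/mol for the barrier was 7.9 kcal/mol too low. The guess for the twist at the start, 55°, lay about 5° too narrow. Only this passage was computed, not the one that brings C8 past C9.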